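How close can someone come to the barrier and the transition state of this step from the structures alone?

Let us take a forecaster who had exactly that to work with. It could see the structures, the bonds that change, the level, the medium and what was asked, and it could see no number of the calculation. Here is what lay in front of it: `CCC(=O)/[CH:3]=[CH:4]/[CH:9]=[CH:5]/COC[CH:2]=[CH2:1]>>CCC(=O)[C@H:3]1[CH2:1][C@H:2]2COC[C@H:5]2[CH:9]=[CH:4]1`. As drawn, from left to right, this step is an intramolecular Diels-Alder reaction.

Start by reading the drawing. In the reactant, the ketone group sits on C3, and the chain C3, C4, C9, C5 carries double bonds at C4-C3 and C5-C9. C5 is joined through a methylene, the ether oxygen and a second methylene to C2, and C2-C1 is the terminal double bond of that arm. Two bonds form, C5-C2 and C3-C1. C9-C4 rises to a double bond, while C5-C9, C4-C3 and C2-C1 each drop to a single bond. The product has a six-membered carbocycle fused to a five-membered ring that holds the ether oxygen.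

Now the reasoning from those structures. The forecaster reasoned that the ketone group would pull density out of the diene. It thought that C5 would be the most electrophilic diene carbon. The forecaster judged that the allyl ether alkene would be only weakly nucleophilic, and that C1 would be its most nucleophilic carbon. It reasoned that the tether would force C5 onto the internal carbon C2 and C3 onto C1, which it thought a poor electronic match. The forecaster argued that the poor match and the plain alkene should push the barrier up, and that the tether should take back part of that cost. The forecaster reasoned that the short tether would bring C5 and C2 close, so it expected C5-C2 to be short at the saddle point and C3-C1 to trail it. The forecaster concluded that the transition state should be central, with both bonds still far from their final lengths.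

Then the calculation. What follows is electronic energy at ωB97M-V/def2-TZVP on geometries from B3LYP-D3(BJ)/def2-SVP in the gas phase wherever nothing else is named, with each barrier counted from the reactant at its lowest located minimum. In the calculation, on the geometries optimised at B3LYP-D3(BJ)/def2-SVP, the saddle point's and those of the minima on both sides, the barrier in electronic energy above the reactant at its lowest located minimum in the gas phase comes to 21.0 kcal/mol at B3LYP-D3(BJ)/def2-SVP, 20.9 kcal/mol at B3LYP-D3(BJ)/6-31G(d), 23.3 kcal/mol at B3LYP-D3(BJ)/def2-TZVP, 26.8 kcal/mol at ωB97X-D/def2-TZVP and 25.5 kcal/mol at ωB97M-V/def2-TZVP. The blind forecast of 25.0 kcal/mol for the barrier in electronic energy above the reactant at its lowest located minimum at ωB97M-V/def2-TZVP//B3LYP-D3(BJ)/def2-SVP in the gas phase came out 0.5 kcal/mol too low, which counts as a hit.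

Over the full step, the calculation gives a reaction energy of -36.1 kcal/mol in electronic energy between the separate, relaxed molecules of the two sides at ωB97M-V/def2-TZVP//B3LYP-D3(BJ)/def2-SVP in the gas phase. The medium is the next question, and here going from the gas phase to the SMD (solvation model based on density) continuum model of acetonitrile at B3LYP-D3(BJ)/def2-SVP, in electronic energy, moves the barrier, counted from the reactant at its lowest located minimum, by 0.3 kcal/mol, which counts as about the same. Likewise, going from the gas phase to the SMD (solvation model based on density) continuum model of toluene at B3LYP-D3(BJ)/def2-SVP, in electronic energy, moves the barrier, counted from the reactant at its lowest located minimum, by 0.3 kcal/mol, which counts as about the same.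

Turn to the saddle point. The optimised structure carries a single imaginary frequency of 475i cm-1. C5-C2 makes up 51% of the stretching of the two forming bonds in the imaginary mode, and C3-C1 makes up 49% of the stretching of the two forming bonds in the imaginary mode. The same geometry has C5-C2 measuring 2.22 Å at the transition state. The forecast of 2.12 Å for C5-C2 came out 0.10 Å too short, which counts as a hit. The other new bond stands with C3-C1 measuring 2.26 Å. The forecast of 2.40 Å for C3-C1 came out 0.14 Å too long, which counts as a hit. For scale, the finished bonds show C5-C2 measuring 1.55 Å at the product end of the path and C3-C1 measuring 1.54 Å.

Next come the bond orders, and charges are IAO charges and bond orders are Wiberg bond orders in the IAO basis, at B3LYP-D3(BJ)/def2-SVP. The new bonds show a C5-C2 bond order of 0.35 at the transition state and a C3-C1 bond order of 0.35. Inside the old chain, the saddle point has a C9-C4 bond order of 1.42, a C5-C9 bond order of 1.45 and a C4-C3 bond order of 1.42. The ether arm has a C2-C1 bond order of 1.52.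

How far have the bonds come, then? C5-C2 stands at 35% of its change in bond order, and C3-C1 stands at 36% of its change in bond order. At the transition state, C3-C1 and C5-C2 are about equally far along. Across the path, the path runs in one stage, and along the path C3-C1 and C5-C2 change together. The two forming bonds have made 35% of their change in bond order on average at the transition state. The blind forecast that the transition state would be central does not hold: the saddle point is early.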